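Notes to self on this rearrangement, starting from what the drawing shows. The reactant is `CC(C)O/[CH:2]=[CH:4]/[CH2:9][O:7][CH:5]=[CH2:1]`. An isopropoxy group sits on C2, which is one end of the C4-C2 double bond. C4 carries the methylene C9, C9 is bonded to the ether oxygen O7, and O7 is bonded to a vinyl group made of C5 and the terminal methylene C1. So the six atoms C1, C5, O7, C9, C4 and C2 lie in one unbroken chain with a double bond at each end. The product is `CC(C)O[C@H:2]([CH2:1][CH:5]=[O:7])[CH:4]=[CH2:9]`. Comparing the two drawings: C1-C2 forms and O7-C9 breaks. C5-O7 rises to a double bond, giving the aldehyde. C9-C4 rises to a double bond, giving the terminal vinyl group. C1-C5 drops to a single bond. C4-C2 drops to a single bond. C2 keeps its isopropoxy group and ends up as the stereocentre. At the transition state the reacting atoms form a ring of six atoms, in a chair shape.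

What would one say with nothing but the drawings? The forecaster reasoned that this is a pericyclic shift through one chair transition state with no intermediate, so the path should run smoothly without a hidden second part. The forecaster pictured the vinyl part as the nucleophilic partner and expected the allyl part to carry partial cationic character. It reasoned that the alkoxy group on C2 would stabilise that cationic character and so help the carbon-oxygen cleavage. It reasoned also that the same group would make C2 less welcoming to attack by C1, so the new carbon-carbon bond should trail the cleavage. On the barrier the forecaster expected a value close to that of an unsubstituted allyl vinyl ether, perhaps slightly lowered. The forecaster judged that all the bond changes would be partly advanced at the saddle point, so it should sit midway.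

Conventions before any numbers: barriers are counted from the minimum at the reactant end of the path; unless something else is named they are given in electronic energy, in the gas phase, at B3LYP-D3(BJ)/def2-SVP. Also, the charges are IAO charges and the bond orders are of Wiberg's kind, in the IAO basis.

Now along the path, from the reactant end. The thing to watch is the pair of sigma bonds, the C1-C2 distance across the ring and the O7-C9 bond next to the ether oxygen. Where do they stand at the start of the stretch? In the calculation, 2% into the stretch of the path in which the bonds change, the electronic energy at B3LYP-D3(BJ)/def2-SVP in the gas phase stands at 11.5 kcal/mol above the minimum at the reactant end of the path; C1-C2 is 2.71 Å long (bond order 0.04), O7-C9 is 1.51 Å long (0.85).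

Next question: how high is the top? The path's own summit corresponds to a barrier of 26.0 kcal/mol in electronic energy above the minimum at the reactant end of the path at B3LYP-D3(BJ)/def2-SVP in the gas phase. A single-point energy on the same geometries gives a barrier of 31.6 kcal/mol in electronic energy above the minimum at the reactant end of the path at ωB97M-V/def2-TZVP//B3LYP-D3(BJ)/def2-SVP in the gas phase. For the height, the blind forecast of 27.0 kcal/mol for the barrier in electronic energy above the minimum at the reactant end of the path at B3LYP-D3(BJ)/def2-SVP in the gas phase came out 1.0 kcal/mol too high, which counts as a hit.

Where on the path does that summit lie? The transition state comes at 43% of the stretch of the path in which the bonds change. On its position, the blind forecast that the transition state would be central holds: judged by how far the bond changes have come, the transition state is central.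

Then the sequence of the two sigma bonds. O7-C9 reaches half of its change at 33% of the stretch of the path in which the bonds change, and C1-C2 reaches half of its change at 60% of that stretch. The blind forecast that O7-C9 would change before C1-C2 along the path holds: along the path C1-C2 lags behind O7-C9.

Past the summit, look at the same two bonds again on the product side. The computed path shows that 75% into the stretch of the path in which the bonds change, the electronic energy at B3LYP-D3(BJ)/def2-SVP in the gas phase stands at 16.3 kcal/mol above the minimum at the reactant end of the path; C1-C2 is 1.99 Å long (bond order 0.66), O7-C9 is 2.36 Å long (0.08).

Last thing to note is the overall shape of the profile: the blind forecast that the path would run in one stage holds: the path runs in one stage.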